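What happens to the ring of this hydroxypyrrole when a bond closes across it, and how high is the barrier of the step?

Start with the groups around the reacting atoms in `C[c:3]1[cH:1][c:9](O)[nH][cH:8]1>>C[C:3]1=[CH:1][C@@:9]2(O)N[C@@H:8]12`: a hydroxyl group stands on C9, a methyl group on C3, and C1 and C8 each carry one hydrogen. A carbon-carbon bond forms, an aromatic carbon-carbon bond becomes a double bond, two aromatic carbon-carbon bonds become single bonds and two aromatic carbon-nitrogen bonds become single bonds: this step and the other members of its class, steps that start from one molecule, taken from two public data sets and computed anew, share this pattern of bonds. The class takes in which changing bonds share an atom and leaves out all else in a structure; in size the members go up to 9 non-hydrogen atoms.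

The reactant has a single five-membered ring of four carbons and one nitrogen, and that nitrogen carries a hydrogen. Going round the ring, C3 is bonded to C1 and C8, C1 is bonded to C9, and the nitrogen lies between C9 and C8. C9 and C8 are the two carbons flanking the nitrogen, and these are the atoms that become joined. C9-C8 forms across the ring. C9-C1 drops to a single bond, C3-C8 drops to a single bond, and C3-C1 rises to a double bond. The product is a fused bicycle, in which a three-membered ring of the nitrogen and two carbons shares the new bond with a four-membered ring of carbons. C9 is now a saturated carbon bearing the hydroxyl group, and C8 a saturated carbon bearing a hydrogen, both drawn as stereocentres.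

Barriers from the minimum at the reactant end of the path, in electronic energy, in the gas phase, on geometries optimised at B3LYP-D3(BJ)/def2-SVP. -3.6 kcal/mol: by so much this step's barrier moves from B3LYP-D3(BJ)/def2-SVP, 96.5 kcal/mol, to ωB97M-V/def2-TZVP, 92.9 kcal/mol. Its class, 60 steps computed alike, has a median of -2.7 kcal/mol for that change, with eight of ten from -3.5 kcal/mol to -1.8 kcal/mol: this step lies under the lower end of that span. With the median of the class added, the barrier at B3LYP-D3(BJ)/def2-SVP met the one at ωB97M-V/def2-TZVP within 0.9 kcal/mol in eight of ten or more of the counted steps; the same sum and allowance serve for a next step computed alike. With nothing added this step's barriers at B3LYP-D3(BJ)/def2-SVP and at ωB97M-V/def2-TZVP lie 3.6 kcal/mol apart; the sum with the median, 93.8 kcal/mol, is 0.9 kcal/mol off, within the allowance; that allowance is the span's longer side from the median: a step can lie beyond the end nearer the median and within the allowance. The 60 steps counted include this step.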